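The reactant `C/C(OC(C)C)=[C:9]1\[CH2:2][C:7](=O)[O:5]1` is built around a four-membered ring. Going round the ring, C9 is joined to C2, C2 to C7, C7 to O5, and O5 back to C9. C2 is a methylene carbon. C7 bears a carbonyl oxygen, and the ester group of the ring runs through C7 and O5. C9 carries no hydrogen: it is double-bonded to a carbon outside the ring, and that carbon bears a methyl group and an isopropoxy group. O5 stands between the ester carbon C7 and the alkene carbon C9.

The reaction as drawn is `C/C(OC(C)C)=[C:9]1\[CH2:2][C:7](=O)[O:5]1>>CC(OC(C)C)=[C:9]=[CH2:2].O=[C:7]=[O:5]`. The step drawn here, read from left to right, is a loss of carbon dioxide from a 4-alkylidene beta-lactone to an allene. Read across the arrow, two ring bonds break, C2-C7 and O5-C9. C2-C9 rises to a double bond in `[CH2:2]=[C:9]=C(C)OC(C)C`, where C9 stands between two double bonds. C7-O5 rises to a double bond, and C7 ends up as the central atom of `O=C=O`. The methyl and isopropoxy groups stay on their carbon. Two matters stay open: the order in which these bonds change, and the place of the transition state on the path.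

For the path, unless something else is named, barriers are counted from the minimum at the reactant end of the path and given in electronic energy, in the gas phase, at B3LYP-D3(BJ)/def2-SVP. By bond order is meant the Wiberg bond order in the IAO basis. The ring bonds C2-C7 and O5-C9 are the ones to watch: 2% into the stretch of the path in which the bonds change, the electronic energy at B3LYP-D3(BJ)/def2-SVP in the gas phase stands at 11.1 kcal/mol above the minimum at the reactant end of the path; C2-C7 is 1.52 Å long (bond order 0.93), O5-C9 is 1.64 Å long (0.84). Do these two bonds change together or one after the other? Along the path O5-C9 changes before C2-C7. In numbers, O5-C9 has made half of its change by 40% of the stretch of the path in which the bonds change, and C2-C7 has made half of its change by 62% of that stretch. Along the path the bonds change in one stage.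

Where does the transition state lie on this stretch? 58% of the stretch of the path in which the bonds change lies before the transition state. How high does it stand? The calculation finds a barrier that comes to 47.0 kcal/mol in electronic energy above the minimum at the reactant end of the path at B3LYP-D3(BJ)/def2-SVP in the gas phase. Beside it, the calculation gives a barrier that comes to 51.9 kcal/mol in electronic energy above the minimum at the reactant end of the path at ωB97M-V/def2-TZVP//B3LYP-D3(BJ)/def2-SVP in the gas phase. Is the transition state early or late? Early or late is judged here by the bond orders: on average the two breaking bonds have come 62% of their way at the transition state (early under 40%, late over 60%), which makes it late; the place on the way, in per cent of the stretch, is a second measure. Which of the two ring bonds has moved on further at that point? At the transition state, C2-C7 is less advanced than O5-C9.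

Beyond the transition state, C2-C7 and O5-C9 are the bonds to read once more: 96% into the stretch of the path in which the bonds change, the electronic energy at B3LYP-D3(BJ)/def2-SVP in the gas phase stands at 26.3 kcal/mol above the minimum at the reactant end of the path; C2-C7 is 2.22 Å long (bond order 0.10), O5-C9 is 2.43 Å long (0.02). At 96% of that stretch the path is not yet at its end: the energy there lies 30.7 kcal/mol above the minimum at the product end of the path. Across the whole step, the calculation arrives at a -4.4 kcal/mol reaction energy in electronic energy between the minima at the two ends of the path at B3LYP-D3(BJ)/def2-SVP in the gas phase.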